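`C1CC1/[CH:1]=[CH:8]\[O:2][CH2:9][C:5]#[CH:3]`

A cyclopropyl ring sits on C1, and C1 is joined by a double bond to C8. C8 carries the ether oxygen O2. On its other side O2 is bonded to the methylene carbon C9, and C9 leads to C5, the inner carbon of a terminal alkyne whose end is C3. The two ends of this chain, C1 and C3, are the carbons that the drawing connects.

The reaction as drawn is `C1CC1/[CH:1]=[CH:8]\[O:2][CH2:9][C:5]#[CH:3]>>C1CC1[C@@H:1]([CH:3]=[C:5]=[CH2:9])[CH:8]=[O:2]`. 

As drawn, from left to right, this step is a propargyl Claisen-type [3,3]-sigmatropic rearrangement to an allene.

Which bonds have to change? C1-C3 forms and O2-C9 breaks. C8-O2 rises to a double bond and C1-C8 drops to a single bond. C9-C5 rises to a double bond and C3-C5 drops from a triple to a double bond. C1 ends up carrying the cyclopropyl ring, the aldehyde group and the allene. The reacting atoms C1, C8, O2, C9, C5 and C3 form a ring of six atoms at the transition state.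

How high should the climb be, and how far down should the step lead? The forecaster reasoned that the linear alkyne would have to bend at C5 and C3 as the allene formed. It thought this bending would add to the barrier. The forecaster expected the cyclopropyl group on C1 to lower the barrier slightly as a donor. For the reaction energy, the forecaster argued that the step should be clearly downhill because the carbon-oxygen double bond should be much stronger than the single bond lost. It expected the new carbon-carbon bond to help, and it expected the change from alkyne to allene to cost some energy.

What does the calculation give for the climb? What follows is electronic energy at ωB97M-V/def2-TZVP on geometries from B3LYP-D3(BJ)/def2-SVP in the gas phase wherever nothing else is named, with each barrier counted from the reactant at its lowest located minimum. The saddle point stands at a barrier of 32.1 kcal/mol in electronic energy above the reactant at its lowest located minimum at ωB97M-V/def2-TZVP//B3LYP-D3(BJ)/def2-SVP in the gas phase. The blind forecast of 27.0 kcal/mol for the barrier in electronic energy above the reactant at its lowest located minimum at ωB97M-V/def2-TZVP//B3LYP-D3(BJ)/def2-SVP in the gas phase lies 5.1 kcal/mol under the calculated value.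

Does the choice of starting point move that number? The reactant can also be taken at the minimum that the path itself reaches at its reactant end. The path then shows a barrier of 32.1 kcal/mol in electronic energy above the minimum at the reactant end of the path at ωB97M-V/def2-TZVP//B3LYP-D3(BJ)/def2-SVP in the gas phase.

How much does the level of theory matter once the geometries are kept? The barrier in electronic energy above the reactant at its lowest located minimum in the gas phase, always with the saddle point and the minima on both sides as optimised at B3LYP-D3(BJ)/def2-SVP, comes to 27.0 kcal/mol at B3LYP-D3(BJ)/def2-SVP, 33.2 kcal/mol at M06-2X/def2-TZVP, 32.6 kcal/mol at ωB97X-D/def2-TZVP and 32.1 kcal/mol at ωB97M-V/def2-TZVP. The next two comparisons start from the level that supplied the geometries. Going from B3LYP-D3(BJ)/def2-SVP to M06-2X/def2-TZVP//B3LYP-D3(BJ)/def2-SVP, in electronic energy in the gas phase, raises the barrier, counted from the reactant at its lowest located minimum, by 6.2 kcal/mol. Going from B3LYP-D3(BJ)/def2-SVP to ωB97X-D/def2-TZVP//B3LYP-D3(BJ)/def2-SVP, in electronic energy in the gas phase, raises the barrier, counted from the reactant at its lowest located minimum, by 5.6 kcal/mol.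

What does a continuum solvent do to the barrier? Four shifts speak to this, two for each solvent. Going from the gas phase to a conductor-like polarizable continuum model of acetonitrile at B3LYP-D3(BJ)/def2-SVP, in electronic energy, moves the barrier, counted from the reactant at its lowest located minimum, by 0.2 kcal/mol, which counts as about the same, and going from the gas phase to the SMD (solvation model based on density) continuum model of acetonitrile at B3LYP-D3(BJ)/def2-SVP, in electronic energy, moves the barrier, counted from the reactant at its lowest located minimum, by 0.4 kcal/mol, which counts as about the same. With the second solvent, going from the gas phase to a conductor-like polarizable continuum model of toluene at B3LYP-D3(BJ)/def2-SVP, in electronic energy, moves the barrier, counted from the reactant at its lowest located minimum, by 0.1 kcal/mol, which counts as about the same, and going from the gas phase to the SMD (solvation model based on density) continuum model of toluene at B3LYP-D3(BJ)/def2-SVP, in electronic energy, moves the barrier, counted from the reactant at its lowest located minimum, by 0.0 kcal/mol, which counts as about the same.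

Where does the step lead once the saddle point is passed? The step ends with a reaction energy in electronic energy between the minima at the two ends of the path at ωB97M-V/def2-TZVP//B3LYP-D3(BJ)/def2-SVP in the gas phase that comes to -21.8 kcal/mol. The path also shows a reaction energy in electronic energy between the minima at the two ends of the path at B3LYP-D3(BJ)/def2-SVP in the gas phase that comes to -23.0 kcal/mol. The two sides show a reaction energy in electronic energy between the separate, relaxed molecules of the two sides at ωB97M-V/def2-TZVP//B3LYP-D3(BJ)/def2-SVP in the gas phase that comes to -22.3 kcal/mol. The blind forecast of -17.0 kcal/mol for the reaction energy in electronic energy between the separate, relaxed molecules of the two sides at ωB97M-V/def2-TZVP//B3LYP-D3(BJ)/def2-SVP in the gas phase lies 5.3 kcal/mol over the calculated value.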